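The 2-furyl member: `C[C:8]#[N+:9][S-:5].C[C:1](C)=[CH:2]c1ccco1>>C[C:8]1=[N:9][S:5][C:1](C)(C)[C@H:2]1c1ccco1`

The formyl member: `C[C:8]#[N+:9][S-:5].C[C:1](C)=[CH:2]C=O>>C[C:8]1=[N:9][S:5][C:1](C)(C)[C@H:2]1C=O`

As drawn, from left to right, either reaction is a 1,3-dipolar cycloaddition of a nitrile sulfide to an alkene.

Both reactions start from the same nitrile sulfide, which has a methyl group on C8, a triple bond C8-N9, a formal positive charge on N9 and a formal negative charge on S5. Both alkenes also share a core: a double bond C2-C1, with two methyl groups on C1 and one hydrogen on C2. In each reaction, two bonds form: C8-C2 joins the nitrile carbon to C2, and S5-C1 joins the sulfur to C1. No bond breaks as drawn. C2-C1 drops to a single bond, and C8-N9 is drawn triple in the nitrile sulfide and double in the product. The one group that is changed sits directly on C2, an atom that gains a bond. The 2-furyl member carries there a furan ring, joined through the ring carbon next to its oxygen; the formyl member carries a carbon doubly bonded to oxygen and bearing one hydrogen. Each product is a neutral five-membered ring of three carbons, one nitrogen and one sulfur. In that ring, C2 bears one hydrogen and the changed group, C1 bears two methyl groups, and C8 bears one methyl group.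

Electronic energy and the gas phase apply to every barrier here; the zero of both barriers is the separated molecules; gaps of 1.0 kcal/mol or less are left uncalled; the geometries come from B3LYP-D3(BJ)/def2-SVP for both levels.

The 2-furyl member's barrier stands at 7.6 kcal/mol and the formyl member's at 2.8 kcal/mol at B3LYP-D3(BJ)/def2-SVP, a gap of 4.8 kcal/mol with the formyl member as the lower.

For the 2-furyl member the barrier at ωB97M-V/def2-TZVP is 11.3 kcal/mol, for the formyl member it is 6.1 kcal/mol; the gap is 5.2 kcal/mol, and the lower barrier is the formyl member's.

The 2-furyl member's barrier moves by +3.7 kcal/mol from B3LYP-D3(BJ)/def2-SVP to ωB97M-V/def2-TZVP, the formyl member's by +3.3 kcal/mol; the formyl member's barrier less the 2-furyl member's makes a gap of -4.8 kcal/mol before the change and of -5.2 kcal/mol after, a move of 0.4 kcal/mol.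

For the 522 pairs counted in this class, which 364 reactions make up, by size, the median move is 5.1 kcal/mol for a barrier and 0.4 kcal/mol for a gap, and eight gaps of ten move by 0.8 kcal/mol or less; where the gap is called at B3LYP-D3(BJ)/def2-SVP, in 284 pairs, the order holds at ωB97M-V/def2-TZVP in 243, turns in none and is too close to call in 41; this pair is among those counted.

When a further pair of the class is taken up, the estimate of the gap at ωB97M-V/def2-TZVP is the gap at B3LYP-D3(BJ)/def2-SVP, to within 0.8 kcal/mol in eight cases of ten; against a gap's 0.4 kcal/mol, a barrier's own median move is 5.1 kcal/mol: twice as much or more; none of these numbers says how accurate either level is.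

For this pair the gap's move is 0.4 kcal/mol: within the 0.8 kcal/mol that covers eight cases of ten; the pair's order holds: the formyl member has the lower barrier at B3LYP-D3(BJ)/def2-SVP and at ωB97M-V/def2-TZVP.

How often such an estimate holds was counted on some computed cases of the class; for further cases it may hold less often.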